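What changes at the atoms in this step, and how high is its barrier?

Let us begin with the groups at the reacting atoms, as the drawing gives them: `N#Cc1ccc([S@:9](=O)[O:2][CH2:1][C:5]#[CH:7])cc1>>N#Cc1ccc([S@@:9](=O)([CH:7]=[C:5]=[CH2:1])=[O:2])cc1`. As drawn, from left to right, this step is a [2,3] rearrangement of a propargyl sulfinate to an allenyl sulfone.

In the reactant, S9 carries a doubly bonded oxygen, O2 and a benzene ring, and that ring has a cyano group para to sulfur. O2 links S9 to C1, a methylene carbon. C1 is bonded to C5, and C5 is triply bonded to C7, the end of the alkyne, which bears one hydrogen.

Now the bonds. C7-S9 forms, and C1-O2 breaks. O2-S9 rises to a double bond, C5-C1 rises to a double bond, and C7-C5 drops to a double bond. In the product, C5 stands between two double bonds, with C1 as a methylene end and C7 bonded to S9 and one hydrogen. S9 now bears two doubly bonded oxygens, one of them O2. At the saddle point, S9, O2, C1, C5 and C7 form a ring of five atoms.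

Barriers are told in electronic energy, at B3LYP-D3(BJ)/def2-SVP; the geometries are those optimised in the gas phase, and a solvent model enters by single-point energies on them; as its zero a barrier has the reactant at its lowest located minimum. The barrier of this step is 33.1 kcal/mol in the gas phase, 32.1 kcal/mol in a conductor-like polarizable continuum model of toluene; that makes a shift of -1.0 kcal/mol. Taking the 79 counted steps of the class together, the same change of medium shifts the barrier by -1.0 kcal/mol in the median, and by -1.6 kcal/mol to -0.7 kcal/mol in eight of ten; this step belongs to those counted and lies within that span. As for a further step of this class, the barrier in the conductor-like model of toluene is estimated as the one in the gas phase less 1.0 kcal/mol; the margin that goes with the estimate is 0.6 kcal/mol (so far does the span reach from its median); the margin takes up the spread of the shift: how near a continuum model comes to a real solvent is another matter; with 0.6 kcal/mol of margin on 1.0 kcal/mol, eight cases of ten share the sign of the shift, while its size runs from -1.6 kcal/mol to -0.7 kcal/mol. For the step at hand, 33.1 kcal/mol less 1.0 kcal/mol gives 32.1 kcal/mol, the very value computed in the conductor-like model of toluene, to the tenth; with nothing taken off the gap would be 1.0 kcal/mol.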